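I start with the ring at the saddle point of `O=[N+]([O-])c1cccc([C:1]([S:6][CH2:3][CH:4]=[CH2:7])=[CH2:5])c1>>O=[N+]([O-])c1cccc([C:1](=[S:6])[CH2:5][CH2:7][CH:4]=[CH2:3])c1`: six reacting atoms, C1, S6, C3, C4, C7 and C5, arranged as a boat.

Now the left side, atom by atom. C1 carries the benzene ring with its nitro group, S6, and a double bond to the methylene carbon C5. S6 carries the allyl chain: C3, then C4, then the terminal C7, with a double bond between C4 and C7. I walk the chain: C5, C1, S6, C3, C4, C7. Its two ends, C5 and C7, are unbonded on this side.

Now the right side. C5 and C7 are bonded, and S6 has lost C3. I commit to that: C5-C7 forms. S6-C3 breaks. That makes one new bond and one lost bond. The drawing also moves the double bonds. C1-S6 rises to a double bond. C3-C4 rises to a double bond. C5-C1 drops to a single bond. C4-C7 drops to a single bond. C3 ends as the methylene end of a new chain.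

As drawn, from left to right, this step is a Claisen-type [3,3]-sigmatropic rearrangement of an allyl vinyl or allyl aryl ether, sulfide or amine.

The structures are settled, so I turn to energies. The saddle point and the minima on both sides were optimised at B3LYP-D3(BJ)/def2-SVP. Every other level is a single point on those geometries. What does a change of level do to the barrier? How high is the barrier at each level? And what becomes of the reaction energy?

The level is B3LYP-D3(BJ)/def2-SVP in the gas phase, the energies are given in electronic energy and a barrier is counted from the reactant at its lowest located minimum, unless something else is named.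

I take the shifts now, one level at a time. To begin, going from B3LYP-D3(BJ)/def2-SVP to M06-2X/6-31G(d)//B3LYP-D3(BJ)/def2-SVP, in electronic energy in the gas phase, raises the barrier, counted from the reactant at its lowest located minimum, by 4.4 kcal/mol. Next, going from B3LYP-D3(BJ)/def2-SVP to PBE0-D3(BJ)/def2-TZVP//B3LYP-D3(BJ)/def2-SVP, in electronic energy in the gas phase, raises the barrier, counted from the reactant at its lowest located minimum, by 3.2 kcal/mol.

I have both shifts, and I write out the barriers themselves in the same order. Level after level on the same structures (the saddle point and the minima on both sides, from B3LYP-D3(BJ)/def2-SVP), the barrier in electronic energy above the reactant at its lowest located minimum in the gas phase reads 23.6 kcal/mol at B3LYP-D3(BJ)/def2-SVP, 28.0 kcal/mol at M06-2X/6-31G(d) and 26.8 kcal/mol at PBE0-D3(BJ)/def2-TZVP.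

Now the step as a whole, reactant to product.

For this pair of structures, the calculation comes to a reaction energy of -4.7 kcal/mol in electronic energy between the reactant and the product, each at its lowest located minimum at B3LYP-D3(BJ)/def2-SVP in the gas phase. Next stands a reaction energy of -4.5 kcal/mol in electronic energy between the reactant and the product, each at its lowest located minimum at M06-2X/6-31G(d)//B3LYP-D3(BJ)/def2-SVP in the gas phase. I close with a reaction energy of -2.5 kcal/mol in electronic energy between the reactant and the product, each at its lowest located minimum at PBE0-D3(BJ)/def2-TZVP//B3LYP-D3(BJ)/def2-SVP in the gas phase.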